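The forecaster's first thought went to the two molecules on the left of the arrow and to what they would do to each other. They are drawn here with labels on the reacting atoms: `C1Oc2ccc(-c3ccccc3[CH:8]=[O:10])cc2OC1.C1C[C:5]([N:3]2CCC[C@H]2[C:1](=O)[OH:2])=[CH:9]CO1>>[OH:10][C@@H:8]([C@H:9]1COCC/[C:5]1=[N+:3]1\CCC[C@H]1[C:1](=O)[O-:2])c1ccccc1-c1ccc2c(OCCO2)c1`.

The change drawn is an addition of a proline enamine to an aldehyde.

As drawn, C8-C9 forms, O10-H2 forms and H2-O2 breaks. N3-C5 rises to a double bond, while C5-C9 and O10-C8 each drop to a single bond.

What should happen between the two sides? The forecaster reasoned that C9 of the enamine would attack C8 of the aldehyde. It thought the acid of the proline unit would hand H2 to O10 in one concerted act. The forecaster pictured a cyclic arrangement that would tie the aldehyde to the acid.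

How high should the barrier be? The forecaster argued that the acid proton would activate the aldehyde from within, which should keep the barrier down. The forecaster expected the contact between the acid and the carbonyl oxygen in the reactants to count against this. The aromatic aldehyde should lose its conjugation with the ring as it pyramidalises, and it should be a weaker electrophile than an aliphatic one. The ring oxygen might slightly reduce the nucleophilicity of the enamine through its inductive pull. The forecaster judged that donation from N3 would remain effective. The forecaster weighed these arguments into one figure for the barrier.

And the geometry? The forecaster thought the forming C8-C9 bond would have the length typical of such cyclic arrangements. The forecaster reasoned that charge separation would find no help in the gas phase, and that the proton transfer would have to keep pace with bond formation. As negative charge gathered on O10, the proton should sit roughly between the two oxygens, and H2-O2 should be clearly stretched.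

What is the barrier, then? The scale is gas-phase electronic energy, from the complex of both partners. The origin of both energies and geometries is the neural network potential OrbMol v2. The reactants face a barrier that comes to 16.9 kcal/mol. The blind guess of 12.0 kcal/mol for the barrier came out 4.9 kcal/mol too low. Beside it stands a 0.5 kcal/mol reaction energy from start to end of the path. Only one starting arrangement and conformer of the partners was followed.

How long is the forming carbon-carbon bond? The saddle point has C8-C9 of length 1.99 Å at the transition state. The forecast of 2.00 Å for C8-C9 proved 0.01 Å too long. The product carries C8-C9 measuring 1.59 Å at the end of the path.

Next come the bonds around the reacting atoms. The Wiberg bond orders come from GFN2-xTB. For the new carbon-carbon bond the saddle point shows a C8-C9 bond order of 0.42 in the transition structure. The enamine part has a C5-C9 bond order of 1.33 and an N3-C5 bond order of 1.37. The aldehyde part has an O10-C8 bond order of 1.41, and the acid part carries an O2-C1 bond order of 1.27.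

What of the proton? The acid of the reactants carries H2-O2 at 0.98 Å at the start of the path, and the alcohol of the product carries O10-H2 measuring 0.99 Å at the product end of the path. The saddle point shows an O10-H2 bond order of 0.22 at the saddle point and an H2-O2 bond order of 0.62. Its geometry has O10-H2 at 1.39 Å in the transition state, beside H2-O2 of length 1.06 Å at the saddle. The forecast of 1.25 Å for H2-O2 turned out 0.19 Å too long. The potential was trained to match ωB97M-V/def2-TZVPD. To match DFT on similar steps, the energy of the saddle point was lowered by three tenths of a kcal/mol. Zero-point energy is not part of the electronic energies, and a hydrogen moves in this step.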